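In `COc1cccc([CH2:9][CH2:8][O:6][C:4](SC)=[S:2])c1>>COc1cccc([CH:9]=[CH2:8])c1.CS[C:4](=[O:6])[SH:2]`, the bond H9-S2 has to be made, and H9-C9 and C8-O6 have to be broken. As drawn, from left to right, this step is a Chugaev elimination. The left side holds one molecule, `COc1cccc([CH2:9][CH2:8][O:6][C:4](=[S:2])SC)c1`, a xanthate ester. Its chain of two carbons runs from the benzene ring to O6: C9 is the methylene carbon bonded to the ring, and it carries H9 and one further hydrogen, while C8 is the methylene carbon bonded to O6. The ring bears a methoxy group meta to the chain. O6 is bonded to C4, the thiocarbonyl carbon, which carries S2 as a double-bonded sulfur and a methylthio group as its third substituent. The right side holds two molecules. One is `[CH2:8]=[CH:9]c1cccc(OC)c1`, meta-methoxystyrene, whose vinyl group consists of C9 and C8, with C9 on the ring and C8 as a methylene end. The other is `CS[C:4](=[O:6])[SH:2]`, a dithiocarbonate in which C4 carries O6 as a carbonyl oxygen, S2 as a thiol sulfur bearing the former H9, and the methylthio group. H9 passes from C9 to S2: H9-S2 forms, H9-C9 breaks. C8-O6 breaks, and the carbon chain parts from the dithiocarbonate unit. C9-C8 rises to a double bond, O6-C4 rises to a double bond, and C4-S2 drops to a single bond. The reacting atoms H9, C9, C8, O6, C4 and S2 form a ring of six atoms at the transition state. All energies are electronic energies in the gas phase; by reaction energy is meant the difference between the separate, relaxed molecules of the two sides; one set of geometries, optimised at B3LYP-D3(BJ)/def2-SVP, serves both levels. This step's reaction energy reads 6.9 kcal/mol at B3LYP/def2-SVP and 12.1 kcal/mol at B3LYP-D3(BJ)/def2-SVP; the shift is +5.2 kcal/mol. For this class (224 counted steps), the same change of level shifts the reaction energy by +7.8 kcal/mol in the median, by +5.5 kcal/mol to +10.0 kcal/mol in eight of ten; this step is among those counted and lies under that span. For a further step of this class, the class's rule gives that step's reaction energy at B3LYP-D3(BJ)/def2-SVP as the one at B3LYP/def2-SVP plus 7.8 kcal/mol, allowing 2.3 kcal/mol (how far that span reaches from its median); such a margin covers the move from one level to the other and says nothing of the error left at the second. For this step the rule yields 6.9 kcal/mol plus 7.8 kcal/mol, that is 14.7 kcal/mol, where B3LYP-D3(BJ)/def2-SVP gives 12.1 kcal/mol, 2.6 kcal/mol away, outside the margin; if the 7.8 kcal/mol is left out, the gap comes to 5.2 kcal/mol.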